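Notes to self on one step, so I can rebuild it later from the structures. Drawing to begin with: `[CH2:8]=[NH+:1][CH2-:3].C[C:7]#[C:2]CC#N>>C[C:7]1=[C:2](CC#N)[CH2:3][NH:1][CH2:8]1`. On the left, `[CH2:8]=[NH+:1][CH2-:3]` has N1 in the middle, with a hydrogen on it and the formal plus charge. The methylene C8 is double-bonded to N1 on one side, and the methylene C3, carrying the formal minus charge, is singly bonded to N1 on the other. In `C[C:7]#[C:2]CC#N` a triple bond joins C7 and C2. C7 carries a methyl group, and C2 carries a methylene group that leads on to the cyano group. As drawn, from left to right, this step is a 1,3-dipolar cycloaddition of an azomethine ylide to an alkyne.

Two bonds form in the drawing, C8-C7 and C3-C2. C8-N1 drops to a single bond, and C7-C2 is drawn triple on the left and double on the right. The drawn product `C[C:7]1=[C:2](CC#N)[CH2:3][NH:1][CH2:8]1` has a ring of five atoms. Its ring is built from C8, N1 and C3 of one partner and C7 and C2 of the other. The methyl group stays on C7, the methylene with the cyano group stays on C2, and N1 keeps its hydrogen but has lost its formal charge. What the drawing leaves open is the height of the climb and the order of events along the path.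

Numbers next, with their conventions. Energies are given in electronic energy at B3LYP-D3(BJ)/def2-SVP in the gas phase and a barrier is counted from the complex of the two partners, unless something else is named. For the bonds, bond orders are Wiberg bond orders in the IAO basis and charges are IAO charges.

The pairs to watch are C8 with C7 and C3 with C2. At 2% of the stretch of the path in which the bonds change, the electronic energy at B3LYP-D3(BJ)/def2-SVP in the gas phase is 4.7 kcal/mol above the complex of the two partners, with C8-C7 at 2.85 Å (bond order 0.06), C3-C2 at 2.83 Å (0.06).

Where does the transition state lie in that stretch? The transition state comes at 29% of the stretch of the path in which the bonds change. How high is it? The climb comes out as a 7.2 kcal/mol barrier at B3LYP-D3(BJ)/def2-SVP in the gas phase, in electronic energy, above the complex of the two partners. Beside it stands a 7.6 kcal/mol barrier at ωB97M-V/def2-TZVP//B3LYP-D3(BJ)/def2-SVP in the gas phase, in electronic energy, above the complex of the two partners.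

How far have C8-C7 and C3-C2 come by then? The two forming bonds have made 19% of their change in bond order at the transition state, on average: by that measure (under 40% early, over 60% late) it is early; where it lies on the way, in per cent of the stretch, is another measure. Does one of the two stand further along at that saddle point? At the transition state, C3-C2 and C8-C7 are about equally far along.

Do the two bonds change together along the path, or one after the other? Along the path C3-C2 and C8-C7 change together. And where along the stretch has each made half of its change? C8-C7 has made half of its change by 53% of the stretch of the path in which the bonds change, and C3-C2 has made half of its change by 53% of that stretch. Worth writing down: the path runs in one stage.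

Back to the same two pairs, with N1 between C8 and C3. At 49% of the stretch of the path in which the bonds change, the electronic energy at B3LYP-D3(BJ)/def2-SVP in the gas phase is 1.9 kcal/mol above the complex of the two partners, with C8-C7 at 2.26 Å (bond order 0.45), C3-C2 at 2.23 Å (0.45).

From the point at 49% of that stretch the energy has 77.1 kcal/mol yet to fall to the minimum at the product end of the path. For the whole path, the calculation gives a -75.2 kcal/mol reaction energy at B3LYP-D3(BJ)/def2-SVP in the gas phase, in electronic energy, between the minima at the two ends of the path.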